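Cyclopentyl member: `O=[C:2]1[CH2:8][CH:9]=[CH:3][C@H:5](C2CCCC2)[O:6]1>>O=[C:2]=[O:6].C1CCC(/[CH:5]=[CH:3]/[CH:9]=[CH2:8])C1`

4-Acetylphenyl member: `CC(=O)c1ccc([C@H:5]2[CH:3]=[CH:9][CH2:8][C:2](=O)[O:6]2)cc1>>CC(=O)c1ccc(/[CH:5]=[CH:3]/[CH:9]=[CH2:8])cc1.O=[C:2]=[O:6]`

Taken from left to right as drawn, the one reaction is a retro-hetero-Diels-Alder loss of carbon dioxide from a 3,6-dihydro-2-pyranone to a diene and so is the other.

Notes for later, on this pair. Same in both reactions: the left-hand side is one molecule, a six-membered lactone ring of C2, C8, C9, C3, C5 and O6, and the right-hand side is two molecules, carbon dioxide and an open-chain diene. On the left, C2 is the carbonyl carbon, O6 the ring oxygen, C8 a methylene and C5 a ring carbon with one hydrogen and the varied group. C8-C2 breaks and C5-O6 breaks, and the ring is gone on the right. Two bonds break, and no two atoms are joined on the right that were unjoined on the left. C2 ends up holding both oxygens in carbon dioxide, where O6-C2 rises to a double bond. The carbons C8, C9, C3 and C5 make up the diene chain: C8-C9 rises to a double bond, C3-C5 rises to a double bond, and C9-C3 drops to a single bond.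

The one group that changes is the one on C5: a cyclopentyl ring in the cyclopentyl member, a benzene ring with an acetyl group para to C5 in the 4-acetylphenyl member. It sits directly on an atom whose bonds change, on both sides. On the left, C5 is bonded to O6; on the right, C5 is the diene end opposite the methylene end C8. The acetyl group of the 4-acetylphenyl member stands further off, across the benzene ring from C5.

Right-hand side less left-hand side, taken between the separate, relaxed molecules of the two sides: that is either member's reaction energy; only the level changes; the reaction energies stay electronic and in the gas phase; lower means further towards the negative; at 1.0 kcal/mol or less apart, two reaction energies are too close to call; reactants and products keep the structures optimised at B3LYP-D3(BJ)/def2-SVP, at whichever level their energy is computed.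

At B3LYP-D3(BJ)/def2-SVP the cyclopentyl member shows a reaction energy of 3.7 kcal/mol, the 4-acetylphenyl member one of -4.3 kcal/mol; the difference comes to 8.0 kcal/mol, and the lower value belongs to the 4-acetylphenyl member.

The cyclopentyl member's reaction energy at ωB97M-V/def2-TZVP amounts to 3.7 kcal/mol, the 4-acetylphenyl member's to -2.0 kcal/mol: the 4-acetylphenyl member is lower in reaction energy by 5.7 kcal/mol.

On paper, the 4-acetylphenyl member's reaction forwards and the cyclopentyl member's backwards add up to an exchange, whose energy is the 4-acetylphenyl member's reaction energy less the cyclopentyl member's.

The shifts from B3LYP-D3(BJ)/def2-SVP to ωB97M-V/def2-TZVP are 0.0 kcal/mol (the cyclopentyl member) and +2.3 kcal/mol (the 4-acetylphenyl member); the difference reads -8.0 kcal/mol at B3LYP-D3(BJ)/def2-SVP and -5.7 kcal/mol at ωB97M-V/def2-TZVP and so changes by 2.3 kcal/mol.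

For 387 pairs from 306 reactions of the class, a pair's difference changes by a median of 0.4 kcal/mol, against 1.3 kcal/mol for a reaction energy alone, both as sizes; in eight pairs out of ten the change is 1.2 kcal/mol or less; for the 285 pairs that can be ranked at B3LYP-D3(BJ)/def2-SVP, the ranking at ωB97M-V/def2-TZVP is the same in 254, reversed in none and too close to call in 31; this pair was itself counted.

If the pair is a new one of this class, the difference at ωB97M-V/def2-TZVP can be put equal to the one at B3LYP-D3(BJ)/def2-SVP, a rule that is off by 1.2 kcal/mol or less eight times out of ten; the ranking is kept in 254 of 285 ranked pairs; the 0.4 kcal/mol of a difference compares with 1.3 kcal/mol for a reaction energy on its own: at least double; the accuracy of either level is not what these counts test.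

In this pair the difference changes by 2.3 kcal/mol, outside the rule's 1.2 kcal/mol; at B3LYP-D3(BJ)/def2-SVP as at ωB97M-V/def2-TZVP, the lower reaction energy belongs to the 4-acetylphenyl member.

How often such an estimate holds was counted on some computed cases of the class; for further cases it may hold less often.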